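Let us put the step on the board: `C(C)(=C1C(=O)/C(C(=O)N1)=C(/C[C@H](C[C@@H](O)C)[OH:9])N)C.N1(c2cc[n+:7](cc2)[C:8](=O)C(C)C)CCCC1.CC([O-:3])=O>>N/C(=C1\C(=O)C(NC1=O)=C(C)C)C[C@H](C[C@@H](O)C)[O:9][C:8](C(C)C)=O.[OH:3]C(=O)C.C1CCN(C1)c1cc[n:7]cc1`. What happens here is an acyl transfer from an acyl pyridinium ion to an alcohol, with a carboxylate taking the proton. The forecaster saw the drawings, the bonds that change, the method and what was asked, but no number.

The forecaster pictured acetate pressed against the cationic acyl donor. It reasoned that acetate would draw on H9 and would place O9 near C8. The forecaster judged the acyl donor strongly electrophilic. It thought the pyrrolidino group would stabilise the cation and lower that reactivity. It expected a further cost from the isopropyl group beside C8 and from the branching at the carbinol carbon. The forecaster reasoned that electrostatic attraction would deepen the minimum on the reactant side. It expected that some of this attraction would be lost as charge was neutralised unevenly. It thought the close arrangement of the partners would need little reorganisation, and it expected the overall loss of charge to help. The forecaster concluded from this balance on one figure for the barrier.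

The lengths should come from the same picture. The forecaster reasoned that acetate would be a weaker base than an alkoxide, so O9 would become a good nucleophile only once the proton had moved substantially. It expected H9 to lie closer to O3 than to O9. The forecaster expected O9-C8 to be clearly longer than a finished single bond. It reasoned that attack on so reactive a carbonyl would come early for bonding to carbon.

Now the drawing itself. The substrate carries two hydroxyl groups, and O9 with H9 is one of them. C8 is the carbonyl carbon of the isobutyryl pyrrolidinopyridinium, joined to the ring nitrogen N7. In the drawn products O9 is bonded to C8, the former H9 sits on O3, and N7 carries no acyl group.

Both energies and geometries were computed with the neural network potential OrbMol v2. The potential imitates ωB97M-V with def2-TZVPD. Electronic energies were corrected by a small network taught on like steps at the potential's target DFT level. The measure is gas-phase electronic energy, from the starting minimum; in that minimum the molecules form one complex.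

We begin with the height of the step, where the calculation gives a barrier that comes to 11.3 kcal/mol. The blind guess of 12.0 kcal/mol for the barrier lay 0.7 kcal/mol too high. The step as a whole carries an energy change of -12.9 kcal/mol between the two end minima, with the products together as one complex. Only one starting conformer and arrangement of the partners was followed.

Next we turn to the geometry. On the breaking side we write down C8-N7 at 1.46 Å at the path's start and C8-N7 at 1.53 Å in the transition structure. The reacting hydroxyl group offers O9-H9 at 0.99 Å at the path's reactant end and O9-H9 at 1.22 Å at the transition state. Wiberg bond orders come from GFN2-xTB. On the board we write a C8-N7 bond order of 0.81 in the transition state and an O9-H9 bond order of 0.36. Beside them go an O9-C8 bond order of 0.38 and an H9-O3 bond order of 0.45.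

For the new ester bond, the optimised structures have O9-C8 measuring 1.37 Å at the path's product end and O9-C8 at 1.87 Å at the transition state. The forecast of 1.75 Å for O9-C8 came out 0.12 Å too short. The proton's new partner on acetate remains, and there we find H9-O3 at 0.98 Å in the path's last minimum and H9-O3 at 1.19 Å in the transition structure. The forecast of 1.12 Å for H9-O3 lay 0.07 Å too short. Zero-point energy is left out of the electronic energies, and a hydrogen moves in this step. The drawing leaves out a hydrogen bond from a hydroxyl hydrogen that stays on its atom to an oxygen (two bonds from O3), present at all three points. Not drawn is a hydrogen bond at the start and at the transition state, from a hydrogen on nitrogen of the substrate that stays on its atom to O9. At the end of this path the pyridine has left the carbon; a shallow tetrahedral adduct on the way is not ruled out at the reference level.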